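Question: for the exchange `C#[C:8][CH2:5]O.C[NH:3][CH:7]=O>>O=[CH:7][CH2:5]O.C#[C:8][NH:3]C`, which bonds change, what does the saddle point look like, and how high is the barrier?

Read the drawn structures. In `C#[C:8][CH2:5]O` the carbon C5 is a methylene group that carries a hydroxyl group and is bonded to C8, the inner carbon of a terminal triple bond. In `C[NH:3][CH:7]=O` the nitrogen N3 carries a methyl group and one hydrogen and is bonded to C7, a formyl carbon with its own hydrogen and a double bond to oxygen. In the products `O=[CH:7][CH2:5]O` and `C#[C:8][NH:3]C` the partners are swapped. C5-C7 forms and C8-N3 forms. C5-C8 breaks and N3-C7 breaks. The four reacting atoms make a ring of four at the transition state, and no hydrogen changes place.

What would one expect from the structures alone? The forecaster reasoned that two single bonds are traded for two others in a small ring with poor orbital overlap. It reasoned that the amide would give up its delocalisation while a carbon-carbon single bond is cleaved, so the barrier should be very high. The forecaster judged that the product side would not repay this cost. On the geometry, the forecaster pictured C5 as a saturated carbon that could stabilise charge only poorly, so that it should stay close to both C8 and C7. It thought that C8 could bear partial negative character more readily than C5, and that the formyl carbon would pull C5 in early. C5-C8 was therefore expected to be stretched appreciably, with C5-C7 expected to be rather short. Counted in bond order, the forecaster concluded that the cleavage of C5-C8 would be further along than the making of C5-C7.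

Now the geometry of the saddle point, where the calculation gives C5-C7 at 2.24 Å and C8-N3 at 1.43 Å and C5-C8 at 2.15 Å and N3-C7 at 1.58 Å at the transition state. On the forming carbon-carbon bond: the forecast of 2.05 Å for C5-C7 came out 0.19 Å too short. On the breaking carbon-carbon bond: the forecast of 2.20 Å for C5-C8 came out 0.05 Å too long, which counts as a hit.

How far has each bond changed in this one picture? A word on the measures used: the bond orders are of Wiberg's kind, in the IAO basis and the charges are IAO charges, at B3LYP-D3(BJ)/def2-SVP on the data set's geometries. For the two bonds of C5, C5-C8 has made 67% of its change in bond order at the transition state, and C5-C7 has made 32% of its change in bond order. On this pair: the blind forecast that C5-C8 would be further along than C5-C7 at the transition state holds: C5-C8 is further along than C5-C7 at the transition state. For the two bonds of N3, C8-N3 has made 84% of its change in bond order at the transition state, and N3-C7 has made 41% of its change in bond order. Among the two forming bonds, the bond order of C8-N3 at the transition state, 0.95, is larger than that of C5-C7, 0.31. Among the two breaking bonds, the bond order of N3-C7 at the transition state, 0.74, is larger than that of C5-C8, 0.34. Over the whole ring, the four forming and breaking bonds have made 56% of their change in bond order on average at the transition state, and the transition state is central.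

Where does the charge sit on the carbon that changes hands and on the carbon that receives it? The calculation finds a charge of -0.22 e on C5 at the transition state and a charge of 0.25 e on C7.

Only now the energies. By convention, barriers are counted from the separate reactants, each as the data set optimised it on its own; unless something else is named they are given in electronic energy, in the gas phase, at B3LYP-D3/TZVP. The energies are the RGD1 data set's own, at B3LYP-D3/TZVP; the set assigned the saddle point to this reaction with a trained classifier and reports no path followed from it at a DFT level; bond orders and charges are ours, at B3LYP-D3(BJ)/def2-SVP on the data set's geometries. For the forward direction the calculation gives a 93.2 kcal/mol barrier in electronic energy at B3LYP-D3/TZVP in the gas phase (above the separate reactants, each as the data set optimised it on its own). On this height: the blind forecast of 84.0 kcal/mol for the barrier in electronic energy at B3LYP-D3/TZVP in the gas phase (above the separate reactants, each as the data set optimised it on its own) came out 9.2 kcal/mol too low. Setting the two sides against each other, the calculation gives a 16.9 kcal/mol reaction energy in electronic energy at B3LYP-D3/TZVP in the gas phase (between the molecules of the two sides, each as the data set optimised it on its own). For the way back it gives a 76.3 kcal/mol reverse barrier in electronic energy at B3LYP-D3/TZVP in the gas phase (above the separate products, each as the data set optimised it on its own).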